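Two bonds have to break in `CN(C)C(=O)C[C@:3]1([N:8](C)C)[N:2]=[N:7]1>>CN(C)C(=O)C[C:3][N:8](C)C.[N:2]#[N:7]`, C3-N2 and C3-N7, and none has to form between atoms that are apart in the reactant. As drawn, from left to right, this step is a loss of dinitrogen from a diazirine to a carbene.

The reactant `CN(C)C(=O)CC1(N(C)C)N=N1` contains a three-membered ring of one carbon and two nitrogens, and the two nitrogens are joined to each other by a double bond. In the labelled form `CN(C)C(=O)C[C@:3]1([N:8](C)C)[N:2]=[N:7]1`, the ring carbon is C3 and the ring nitrogens are N2 and N7. C3 has four neighbours: N2, N7, N8 and a methylene carbon. N8 is the nitrogen of a dimethylamino group, with two methyl groups on it. The methylene carbon is bonded to the carbonyl carbon of a dimethylamide group. The product side consists of two separate molecules. One is dinitrogen, `[N:2]#[N:7]`, made up of N2 and N7 alone; N2-N7 is a triple bond there and is drawn double in the reactant. The other is the carbene `C[N:8](C)[C:3]CC(=O)N(C)C`, in which C3 has two neighbours, N8 and the methylene carbon. No formal charge is drawn on any atom on either side.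

The comparison is of electronic energies in the gas phase; the geometries come from B3LYP-D3(BJ)/def2-SVP and stay the same at both levels; by reaction energy is meant the difference between the separate, relaxed molecules of the two sides. This step's reaction energy is -16.8 kcal/mol at B3LYP-D3(BJ)/def2-SVP and -24.8 kcal/mol at B3LYP-D3(BJ)/def2-TZVP, a shift of -8.0 kcal/mol. Among the 107 steps counted for this class, the median shift is -7.9 kcal/mol, with eight of ten between -8.5 kcal/mol and -7.2 kcal/mol; this step, one of those counted, lies inside that span. Given a further step of the class, the estimate of the reaction energy at B3LYP-D3(BJ)/def2-TZVP is the value at B3LYP-D3(BJ)/def2-SVP less 7.9 kcal/mol, give or take 0.7 kcal/mol, that span's farthest reach from its median; the margin is on the shift between the two levels alone, not on how accurate either level is. For this step the rule yields -16.8 kcal/mol less 7.9 kcal/mol, that is -24.7 kcal/mol; the calculation at B3LYP-D3(BJ)/def2-TZVP has -24.8 kcal/mol; the difference, 0.1 kcal/mol, is inside the margin.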